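How high is the barrier when the carbon radical of the substrate meets the acrylonitrile? The step is drawn as `[CH:6]([C@@H](C(O)=O)C(Oc1ccsc1)=O)OC(=O)c1ccsc1.[CH2:5]=[CH:4]C#N>>[CH:4]([CH2:5][C@H:6]([C@H](C(=O)Oc1ccsc1)C(=O)O)OC(=O)c1ccsc1)C#N`. What happens here is an attack of a carbon radical on an alkene with an acceptor group. Reading the structures, one new bond forms, C6-C5, and it joins the radical carbon C6 of the substrate to the methylene carbon C5 of the acrylonitrile. C5-C4 is the double bond of the alkene, and in the product it becomes a single bond. The neighbours of the reacting atoms can be read off the drawing. C6 carries the oxygen of an ester group whose acyl part bears a thiophene ring, and next to C6 stands a carbon with a carboxylic acid group and a second ester group. C4 carries the cyano group and a hydrogen, and in the product C4 is the radical carbon.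

Two questions are open. How far apart are C6 and C5 at the transition state, and how much has C5-C4 stretched there? The alkene of the acrylonitrile has a C5-C4 length of 1.33 Å at the reactant end. The two bonds in question appear as C6-C5 measuring 2.30 Å at the saddle point and C5-C4 measuring 1.36 Å at the saddle point. The carbon chain of the product has C6-C5 measuring 1.55 Å in the path's last minimum and C5-C4 measuring 1.49 Å at the product end of the path.

The source of both energies and geometries is the neural network potential OrbMol v2. From here on, gas-phase electronic energy is meant, counted from the two partners' complex. The addition of C6 to C5 has a barrier of 4.4 kcal/mol. And where does the step finish in energy? The calculation places the step at a reaction energy of -25.9 kcal/mol between the two end minima. The start is one located arrangement of the partners, in one conformer, which need not be the lowest. The potential stands in for ωB97M-V with def2-TZVPD.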